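The forecaster thought first of the two nitrogens of the six-membered ring on seeing `C1(CCCCC1)n1c2c([c:5](ncn2)[Cl:4])c(c1-c1ccccc1)-c1ccccc1.[n-:9]1cccn1>>[Cl-:4].c1nc2c(c(-c3ccccc3)c(-c3ccccc3)n2C2CCCCC2)[c:5](-[n:9]2nccc2)n1`. What happens here is an attack of an anion at a halogen-bearing aromatic carbon. In the substrate a six-membered ring with two nitrogens is fused to a five-membered ring, whose nitrogen bears a cyclohexyl group and whose two carbons bear phenyl groups. C5 carries Cl4, and N9 of the pyrazolide carries the formal negative charge. The C5-N9 bond forms and the Cl4-C5 bond breaks.

The forecaster reasoned that these ring nitrogens would take up the negative charge in the attack of N9 on C5. It expected the fused pyrrole ring to push electron density into the pyrimidine ring and make C5 a less eager target. The phenyl group on the neighbouring pyrrole carbon should get in the way of the incoming anion and should hinder the bending at C5. The forecaster judged the pyrazolide a moderate nucleophile, and it thought chloride a good leaving group. It assumed that the gas phase would favour the bare anion, and it thought the binding of the two partners would be spent before the climb. It concluded that the pyrrole ring and the phenyl group would add to the barrier. The forecaster reasoned that the C5-N9 bond should be clearly longer than in the product. It expected Cl4-C5 to be stretched but incompletely broken, since the ring would absorb much of the charge.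

Now for the calculation. OrbMol v2 (a neural network potential) yielded energies and structures. The scale is gas-phase electronic energy, from the partners' complex.

The reaction has to clear a barrier of 14.6 kcal/mol. The blind forecast of 13.0 kcal/mol for the barrier lies 1.6 kcal/mol under the calculated value. Across the whole step the computation shows a -32.0 kcal/mol reaction energy, from start to end of the path, the products staying together as one complex. The start is one located arrangement of the partners, in one conformer, which need not be the lowest.

The two changing bonds come next. GFN2-xTB provided the Wiberg bond orders and the charges. The forming bond shows C5-N9 with a bond order of 0.38 at the saddle point. Its lengths in the optimised structures are a C5-N9 distance of 1.42 Å at the path's product end and a C5-N9 distance of 2.01 Å at the saddle. The guess of 1.85 Å for C5-N9 is 0.16 Å shorter than the calculated value. The breaking bond shows Cl4-C5 with a bond order of 0.89. Its lengths in the optimised structures are a Cl4-C5 distance of 1.74 Å at the start of the path and a Cl4-C5 distance of 1.78 Å in the transition state. The forecast of 2.10 Å for Cl4-C5 is 0.32 Å longer than the calculated value. The potential aims to copy ωB97M-V/def2-TZVPD. A fit to DFT on like steps lowered the energy of the saddle point by three tenths of a kcal/mol.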